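In `C[N:6]=[N+:2]=[N-:8]` a methyl group sits on N6, N2 is the central atom of the nitrogen chain, and N8 at the other end carries no substituent. In `C/[CH:4]=[CH:9]/[N+](=O)[O-]` the two carbons of the double bond each carry one hydrogen and one substituent: C4 bears a methyl group and C9 bears the nitro group. The alkene is drawn as the trans isomer. On either path two bonds form, each joining an end of the nitrogen chain to a carbon of the alkene, and a five-membered ring closes. The two molecules can be joined in two ways. One path links N6 to C4 and N8 to C9, as drawn in `C[N:6]=[N+:2]=[N-:8].C/[CH:4]=[CH:9]/[N+](=O)[O-]>>C[N:6]1[N:2]=[N:8][C@@H:9]([N+](=O)[O-])[C@@H:4]1C`, and ends in `C[C@H:4]1[C@H:9]([N+](=O)[O-])[N:8]=[N:2][N:6]1C`, with the nitro-bearing carbon at the terminal nitrogen. The rival path links N6 to C9 and N8 to C4, as drawn in `C[N:6]=[N+:2]=[N-:8].C/[CH:4]=[CH:9]/[N+](=O)[O-]>>C[N:6]1[N:2]=[N:8][C@@H:4](C)[C@@H:9]1[N+](=O)[O-]`, and ends in `C[C@@H:4]1[N:8]=[N:2][N:6](C)[C@H:9]1[N+](=O)[O-]`, with the nitro-bearing carbon at the substituted nitrogen. On both paths C4-C9 drops to a single bond and N6-N2 drops to a single bond. Each ring as drawn holds a double bond between N2 and N8, and the nitro group keeps its formal charges.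

The forecaster reasoned that the azide would be the electron-rich partner and the nitroalkene the strongly electron-deficient one. The forecaster thought that the occupied orbital of the azide and the empty orbital of the alkene would govern the reaction. It mistook N8 for the nucleophilic end of the azide and N6 for the electrophilic end; in an azide the nucleophilic end is the substituted nitrogen, here N6. The forecaster reasoned that the nitro group would pull density from the remote carbon C4, and that C4 would be the electrophilic terminus. On that mistaken view of the azide, the best orbital match would pair N8 with C4 and N6 with C9. The forecaster argued that negative charge building up at C9 would be delocalized by the nitro group. In the rival path N8 would bond to C9, and, on the same view of the azide, negative charge would be pushed onto C4 beside the methyl group. The forecaster expected that the path with the nitro-bearing carbon at the substituted nitrogen would have the lower barrier, and that the gap between the two barriers would be clear.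

The level is ωB97M-V/def2-TZVP//B3LYP-D3(BJ)/def2-SVP in the gas phase, the energies are given in electronic energy and a barrier is counted from the separated molecules, unless something else is named. Turning to the two barriers, the blind forecast that the nitro-bearing carbon at substituted nitrogen path would have the lower barrier does not hold: the barrier in electronic energy above the separated molecules at ωB97M-V/def2-TZVP//B3LYP-D3(BJ)/def2-SVP in the gas phase on the nitro-bearing carbon at substituted nitrogen path, 17.3 kcal/mol, is higher than that on the nitro-bearing carbon at terminal nitrogen path, 15.2 kcal/mol. The blind forecast of 3.5 kcal/mol for the gap by which the nitro-bearing carbon at substituted nitrogen path would lie below the other, both barriers taken in electronic energy above the separated molecules at ωB97M-V/def2-TZVP//B3LYP-D3(BJ)/def2-SVP in the gas phase, came out 5.6 kcal/mol too large.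

The two saddle points come next. At each of them the reacting atoms form a ring of five atoms, and each path has two forming bonds to measure. N8-C9 at the transition state of the nitro-bearing carbon at terminal nitrogen path, 2.25 Å, is longer than N6-C4, 2.01 Å. On the rival path the partners are exchanged, with N6 facing C9 and N8 facing C4: N6-C9 at the transition state of the nitro-bearing carbon at substituted nitrogen path, 2.13 Å, is longer than N8-C4, 2.04 Å. To describe how far these bonds have come, one convention is needed: by bond order is meant the Wiberg bond order in the IAO basis, at B3LYP-D3(BJ)/def2-SVP. As for the position along the reaction coordinate, the transition state is early in both paths. The two paths are about the same in the mean share of their change in bond order that the two forming bonds have made and the synchronicity, all at the transition state.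

The energies now decide the fork between the two saddle points. The barrier in electronic energy above the separated molecules at ωB97M-V/def2-TZVP//B3LYP-D3(BJ)/def2-SVP in the gas phase of the nitro-bearing carbon at substituted nitrogen path lies 2.1 kcal/mol above that of the nitro-bearing carbon at terminal nitrogen path. Between the two, the nitro-bearing carbon at terminal nitrogen path is favoured over the nitro-bearing carbon at substituted nitrogen path, of the paths computed. The two ring products can be compared as well: the reaction energy in electronic energy between the separate, relaxed molecules of the two sides at ωB97M-V/def2-TZVP//B3LYP-D3(BJ)/def2-SVP in the gas phase on the nitro-bearing carbon at terminal nitrogen path, -29.2 kcal/mol, is higher than that on the nitro-bearing carbon at substituted nitrogen path, -33.0 kcal/mol. One further comparison remains for the barriers: the barrier in electronic energy above the separated molecules at B3LYP-D3(BJ)/def2-SVP in the gas phase on the nitro-bearing carbon at substituted nitrogen path, 11.6 kcal/mol, is higher than that on the nitro-bearing carbon at terminal nitrogen path, 10.4 kcal/mol.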